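Start from the step as drawn: `CCOc1cn[c:1]([N:2]=[N+:6]=[N-:4])[n:8]c1>>CCOc1cn[c:1]2[n:2][n:6][n:4][n:8]2c1`. On the left you have a six-membered ring with two ring nitrogens, and C1 stands between them, bonded to N8 on one side. C1 also carries the azide chain, running N2, N6, N4. The ethoxy group sits on the ring carbon opposite C1, away from the reacting atoms.

What has to happen? N8-N4 forms, and that closes a five-membered ring of C1, N2, N6, N4 and N8 on the six-membered ring.

The step drawn here, read from left to right, is an azide-tetrazole ring closure.

So here are your questions. How high is the barrier of this step? And when somebody quotes "the barrier", which number do they mean? Does it move with the kind of energy, and does it move with the level of theory?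

What follows is electronic energy at ωB97M-V/def2-TZVP on geometries from B3LYP-D3(BJ)/def2-SVP in the gas phase, with each barrier counted from the reactant at its lowest located minimum, wherever nothing else is named. For this saddle point the calculation gives a 24.9 kcal/mol barrier at ωB97M-V/def2-TZVP//B3LYP-D3(BJ)/def2-SVP in the gas phase, in electronic energy, above the reactant at its lowest located minimum.

Now go through the kinds of energy. Take in zero-point energy and you arrive at a 24.3 kcal/mol barrier at ωB97M-V/def2-TZVP//B3LYP-D3(BJ)/def2-SVP in the gas phase, in electronic energy with zero-point energy, above the reactant at its lowest located minimum. What about enthalpy? There you have a 23.7 kcal/mol barrier at ωB97M-V/def2-TZVP//B3LYP-D3(BJ)/def2-SVP in the gas phase, in enthalpy, above the reactant at its lowest located minimum. And free energy? The step shows a 25.2 kcal/mol barrier at ωB97M-V/def2-TZVP//B3LYP-D3(BJ)/def2-SVP in the gas phase, in free energy (harmonic, 1 atm), above the reactant at its lowest located minimum. Change the standard state and you find a 25.2 kcal/mol barrier at ωB97M-V/def2-TZVP//B3LYP-D3(BJ)/def2-SVP in the gas phase, in free energy (harmonic, 1 M), above the reactant at its lowest located minimum.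

What about the soft vibrations? The treatment of low modes after Grimme gives each vibration an entropy between that of a harmonic oscillator and that of a free rotor, closer to the rotor the softer the vibration, while zero-point energy and enthalpy stay harmonic. With that treatment the saddle point stands at a 25.0 kcal/mol barrier at ωB97M-V/def2-TZVP//B3LYP-D3(BJ)/def2-SVP in the gas phase, in free energy (low modes after Grimme, 1 atm), above the reactant at its lowest located minimum. Changing the standard state once again, you find a 25.0 kcal/mol barrier at ωB97M-V/def2-TZVP//B3LYP-D3(BJ)/def2-SVP in the gas phase, in free energy (low modes after Grimme, 1 M), above the reactant at its lowest located minimum.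

Now keep the structures and change the level. Level after level on the same structures (the saddle point and the minima on both sides, from B3LYP-D3(BJ)/def2-SVP), the barrier in electronic energy above the reactant at its lowest located minimum in the gas phase reads 25.8 kcal/mol at B3LYP-D3(BJ)/def2-SVP, 28.6 kcal/mol at M06-2X/def2-TZVP, 24.8 kcal/mol at PBE0-D3(BJ)/def2-TZVP, 26.8 kcal/mol at ωB97X-D/def2-TZVP and 24.9 kcal/mol at ωB97M-V/def2-TZVP. Next, compare each level with the one that supplied the geometries. From B3LYP-D3(BJ)/def2-SVP to M06-2X/def2-TZVP//B3LYP-D3(BJ)/def2-SVP the barrier, counted from the reactant at its lowest located minimum, rises by 2.8 kcal/mol; both barriers are in electronic energy in the gas phase. Likewise, from B3LYP-D3(BJ)/def2-SVP to PBE0-D3(BJ)/def2-TZVP//B3LYP-D3(BJ)/def2-SVP the barrier, counted from the reactant at its lowest located minimum, moves by 1.0 kcal/mol: the two values count as about the same; both barriers are in electronic energy in the gas phase. The third comparison runs the same way: from B3LYP-D3(BJ)/def2-SVP to ωB97X-D/def2-TZVP//B3LYP-D3(BJ)/def2-SVP the barrier, counted from the reactant at its lowest located minimum, moves by 1.0 kcal/mol: the two values count as about the same; both barriers are in electronic energy in the gas phase.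

Where does the step lead? The closure has a 1.9 kcal/mol reaction energy at ωB97M-V/def2-TZVP//B3LYP-D3(BJ)/def2-SVP in the gas phase, in electronic energy, between the minima at the two ends of the path. The geometry's own level gives a 7.1 kcal/mol reaction energy at B3LYP-D3(BJ)/def2-SVP in the gas phase, in electronic energy, between the minima at the two ends of the path.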